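`CC[C:9](=[O:2])[CH:10]=[C:5]=[O:8].C[C:6]#[CH:3]>>CC[c:9]1[o:2][cH:3][c:6](C)[c:5](=[O:8])[cH:10]1`

`C1CCC([C:9]([CH:10]=[C:5]=[O:8])=[O:2])C1.C[C:6]#[CH:3]>>C[c:6]1[c:5](=[O:8])[cH:10][c:9](C2CCCC2)[o:2][cH:3]1`

As drawn, from left to right, either reaction is a [4+2] cycloaddition of an alpha-oxoketene with an alkyne to a 4H-pyran-4-one.

The ethyl member and the cyclopentyl member share the same alkyne and the same reacting skeleton. The alkyne is propyne: C3 is its end carbon, with one hydrogen, and C6 its inner carbon, with the methyl group. The other partner in each member is an alpha-oxoketene. There C9 holds the ketone oxygen O2 and is joined to C10, a carbon with one hydrogen; C10 is double-bonded to the ketene carbon C5, which is double-bonded to O8. Two bonds form: O2-C3 and C5-C6. No bond breaks outright. O2-C9 drops to a single bond, C9-C10 rises to a double bond, C10-C5 drops to a single bond, and the triple bond C3-C6 becomes a double bond. The one group that is changed stands on C9: an ethyl group in the ethyl member, and in the cyclopentyl member a cyclopentyl ring joined through one of its five carbons. C9 forms no new bond; it stands next to O2, which does. The product of each member is a six-membered ring with one oxygen in it. Going round, the ring reads O2, C3, C6, C5, C10, C9, with O8 as the ketone oxygen on C5, the methyl group on C6 and the changed group on C9.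

No structure is optimised anew in the solvent model: the geometries are the gas-phase ones; two barriers that lie 1.0 kcal/mol or less apart count as too close to call; the two barriers have one kind of zero: the separated molecules; every barrier below is an electronic energy at B3LYP-D3(BJ)/def2-SVP. The ethyl member comes to a barrier of 16.8 kcal/mol in the gas phase, the cyclopentyl member to one of 18.1 kcal/mol; between the two lies a gap of 1.3 kcal/mol, the ethyl member being the lower. In a conductor-like polarizable continuum model of acetonitrile the calculation gives 20.4 kcal/mol for the ethyl member and 21.1 kcal/mol for the cyclopentyl member; with 0.7 kcal/mol between the two, the barriers are too close to call. The barriers move by +3.6 kcal/mol for the ethyl member and by +3.0 kcal/mol for the cyclopentyl member between the gas phase and the conductor-like model of acetonitrile; the gap between the two, counted as the cyclopentyl member's barrier less the ethyl member's, changes from +1.3 kcal/mol to +0.7 kcal/mol, by 0.6 kcal/mol. Among 299 counted pairs that 216 reactions of the class form, the same change of medium moves a barrier by 2.6 kcal/mol in the median and a pair's gap by 0.4 kcal/mol, sizes without sign; eight of ten gaps move by 0.7 kcal/mol or less; 196 of the pairs have a gap that is called in the gas phase: in the conductor-like model of acetonitrile the order is kept in 170 of these, turned round in 2 and too close to call in 24; the count holds this pair too. When a further pair of the class is taken up, the estimate of the gap in the conductor-like model of acetonitrile is the gap in the gas phase, to within 0.7 kcal/mol in eight cases of ten; a barrier by itself moves by 2.6 kcal/mol in the median, at least twice as far as a gap (0.4 kcal/mol); none of these numbers says how accurate the continuum model is. The gap of this pair moves by 0.6 kcal/mol, which lies within the 0.7 kcal/mol of eight in ten; the ethyl member has the lower barrier in the gas phase; in the conductor-like model of acetonitrile the two are too close to call.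

How often such an estimate holds was counted on some computed cases of the class; for further cases it may hold less often.

Outside that comparison, on the same geometries, the more reliable ωB97M-V/def2-TZVP gives gas-phase barriers of 25.5 kcal/mol for the ethyl member and 25.8 kcal/mol for the cyclopentyl member. By those values the two barriers are too close to rank.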